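When people quote the barrier for this step, which number do they mean, and how far apart can the candidates lie?

Let us start with the drawing: `C[C:3]#[CH:2].Cl[B:6](Cl)[Cl:8]>>C/[C:3](=[CH:2]/[B:6](Cl)Cl)[Cl:8]`. C3 carries a methyl group and C2 carries one hydrogen, while B6 carries three chlorines, one of them Cl8. In the product, C2-B6 and C3-Cl8 are new bonds, B6-Cl8 is gone, and C2-C3 is drawn as a double bond.

The step drawn here, read from left to right, is a haloboration of an alkyne, boron and the halogen adding to one side over four centres.

From these structures one would expect the empty orbital on boron to accept the pi electrons of the alkyne early. The forecaster reasoned that C3 with its methyl group would stabilise the positive charge in the transition state. It reasoned that the Lewis acidity of B6 would make this addition fairly easy. For the whole step, the forecaster reasoned that the new carbon-boron and carbon-chlorine bonds should outweigh the loss of the boron-chlorine bond and the second pi component. It thought that boron would give up part of the donation from its chlorines, but it expected the step to run clearly downhill.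

Now for your question. What follows is electronic energy at ωB97M-V/def2-TZVP on geometries from B3LYP-D3(BJ)/def2-SVP in the gas phase wherever nothing else is named, with each barrier counted from the separated molecules. The calculation gives a barrier in electronic energy above the separated molecules at ωB97M-V/def2-TZVP//B3LYP-D3(BJ)/def2-SVP in the gas phase that comes to 13.0 kcal/mol. As to the height of this saddle point, the blind forecast of 17.0 kcal/mol for the barrier in electronic energy above the separated molecules at ωB97M-V/def2-TZVP//B3LYP-D3(BJ)/def2-SVP in the gas phase came out 4.0 kcal/mol too high.

Now we can change the kind of energy, one term at a time. Zero-point energy brings in a barrier in electronic energy with zero-point energy above the separated molecules at ωB97M-V/def2-TZVP//B3LYP-D3(BJ)/def2-SVP in the gas phase that comes to 13.7 kcal/mol.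

The enthalpy of activation is the heat content of the transition state minus that of the starting molecules, which includes zero-point and thermal energy but leaves entropy aside. Here we have a barrier in enthalpy above the separated molecules at ωB97M-V/def2-TZVP//B3LYP-D3(BJ)/def2-SVP in the gas phase that comes to 13.0 kcal/mol.

Free energy comes next, with a barrier in free energy (harmonic, 1 atm) above the separated molecules at ωB97M-V/def2-TZVP//B3LYP-D3(BJ)/def2-SVP in the gas phase that comes to 24.1 kcal/mol. The treatment of the low modes gives a barrier in free energy (low modes after Grimme, 1 atm) above the separated molecules at ωB97M-V/def2-TZVP//B3LYP-D3(BJ)/def2-SVP in the gas phase that comes to 24.4 kcal/mol. The standard state is the last choice, and it leads to a barrier in free energy (harmonic, 1 M) above the separated molecules at ωB97M-V/def2-TZVP//B3LYP-D3(BJ)/def2-SVP in the gas phase that comes to 22.2 kcal/mol. With both choices made, you find a barrier in free energy (low modes after Grimme, 1 M) above the separated molecules at ωB97M-V/def2-TZVP//B3LYP-D3(BJ)/def2-SVP in the gas phase that comes to 22.5 kcal/mol.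

So far every count has started from the separated molecules. The two partners also form a complex at the reactant end of the path, and that minimum is a starting point of its own.

From there, the calculation has a barrier in electronic energy above the complex of the two partners at ωB97M-V/def2-TZVP//B3LYP-D3(BJ)/def2-SVP in the gas phase that comes to 16.9 kcal/mol. Its free-energy partner is a barrier in free energy (harmonic, 1 M) above the complex of the two partners at ωB97M-V/def2-TZVP//B3LYP-D3(BJ)/def2-SVP in the gas phase that comes to 19.9 kcal/mol. Counted from the complex of the two partners the barrier in electronic energy at B3LYP-D3(BJ)/def2-SVP in the gas phase is 5.8 kcal/mol higher than counted from the separated molecules. Keep basis-set superposition in mind: with a double-zeta basis, partners that sit close use each other's basis functions, so the complex and the saddle point both come out a few kcal/mol too low relative to the separated molecules.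

Finally, where does the step lead? The path ends with a reaction energy of -15.4 kcal/mol in electronic energy between the minima at the two ends of the path at ωB97M-V/def2-TZVP//B3LYP-D3(BJ)/def2-SVP in the gas phase. The geometry method gives a reaction energy of -16.9 kcal/mol in electronic energy between the minima at the two ends of the path at B3LYP-D3(BJ)/def2-SVP in the gas phase. The free molecules show a reaction energy of -19.3 kcal/mol in electronic energy between the separate, relaxed molecules of the two sides at ωB97M-V/def2-TZVP//B3LYP-D3(BJ)/def2-SVP in the gas phase. The blind forecast of -28.0 kcal/mol for the reaction energy in electronic energy between the separate, relaxed molecules of the two sides at ωB97M-V/def2-TZVP//B3LYP-D3(BJ)/def2-SVP in the gas phase came out 8.7 kcal/mol too low.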